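`COC(=O)c1ccc([C@@H:8]2[CH:2]=[CH:6][CH2:3][S:5]2(=O)=O)cc1`

The bonds to be broken are C8-S5 and C3-S5, in the reaction `COC(=O)c1ccc([C@@H:8]2[CH:2]=[CH:6][CH2:3][S:5]2(=O)=O)cc1>>COC(=O)c1ccc(/[CH:8]=[CH:2]\[CH:6]=[CH2:3])cc1.O=[S:5]=O`. As drawn, from left to right, this step is a cheletropic loss of sulfur dioxide from a 3-sulfolene to a diene. The reactant `COC(=O)c1ccc([C@@H:8]2[CH:2]=[CH:6][CH2:3][S:5]2(=O)=O)cc1` is a five-membered ring of four carbons and one sulfur. S5 carries two doubly bonded oxygens and is bonded to the ring carbons C8 and C3. C3 is a methylene carbon. C8 bears one hydrogen and a benzene ring, and it is a stereocentre as drawn. That benzene ring is para-disubstituted, with a methyl ester group on the ring carbon opposite the one bonded to C8. C2 and C6 each bear one hydrogen and are joined by the ring's double bond, with C2 bonded to C8 and C6 bonded to C3. Two molecules stand on the product side. One is the open-chain diene `COC(=O)c1ccc(/[CH:8]=[CH:2]\[CH:6]=[CH2:3])cc1`, a chain of the four carbons C8, C2, C6 and C3, with the benzene ring on C8 and a methylene end at C3. The other is sulfur dioxide, `O=[S:5]=O`, in which S5 has no carbon partner. In the diene, C8-C2 rises to a double bond and C6-C3 rises to a double bond, while C2-C6 drops to a single bond. Between atoms unbonded in the reactant, no bond forms. The drawing places the benzene ring and C6 cis across C8-C2, and C8 is no stereocentre in the diene. Only the level of the energy changes: the geometries are those of B3LYP-D3(BJ)/def2-SVP; all energies are electronic energies in the gas phase; by reaction energy is meant the difference between the separate, relaxed molecules of the two sides. This step's reaction energy reads -2.7 kcal/mol at B3LYP/def2-SVP and 6.0 kcal/mol at B3LYP-D3(BJ)/def2-SVP; that is a shift of +8.7 kcal/mol; the reaction energy's sign turns between the two levels. Within the class, over 493 counted steps, the shift has its median at +7.6 kcal/mol; +6.3 kcal/mol to +10.1 kcal/mol holds eight of ten; this step, one of those counted, lies inside that span. On a further step of the class, the estimate of the reaction energy at B3LYP-D3(BJ)/def2-SVP is the value at B3LYP/def2-SVP plus 7.6 kcal/mol; the margin is 2.5 kcal/mol, as far as that span reaches from the median; such a margin covers the move from one level to the other and says nothing of the error left at the second. Applied to this step, the rule turns -2.7 kcal/mol into 4.9 kcal/mol (plus 7.6 kcal/mol); at B3LYP-D3(BJ)/def2-SVP the calculation gives 6.0 kcal/mol, a gap of 1.1 kcal/mol, inside the margin. For steps of this kind the more reliable ωB97M-V/def2-TZVP puts the reaction energy about 9 kcal/mol higher than B3LYP-D3(BJ)/def2-SVP does, which would make it about +15 kcal/mol for this step.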